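The reactant `C=[CH:7][N@H+:3](CN)[O-:4]` is an amine oxide in which the positively charged nitrogen N3 carries four different partners: a hydrogen atom, the negatively charged oxygen O4, the aminomethyl group and the vinyl carbon C7. C7 is the inner carbon of the vinyl group; its other neighbour is the terminal methylene carbon, to which it is doubly bonded. The product `C=[CH:7][O:4][NH:3]CN` has the same atoms, but here C7 is bonded to O4, and N3 is a neutral nitrogen that keeps its hydrogen, its aminomethyl group and its link to O4. The formal charges on N3 and O4 are gone, and the vinyl group is drawn with its double bond in the same place on both sides.

Comparing the two drawings gives the list of changes. C7-O4 forms. N3-C7 breaks. The bond between N3 and O4 is single in both structures and holds the two ends of the migration side by side, so the vinyl carbon moves from one atom to its direct neighbour. The reacting atoms N3, O4 and C7 form a ring of three atoms at the transition state.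

Several things remain open after this reading of the structures. Does the migration pass through an intermediate? Where on the path does the transition state lie, how high is it, and how far has each of the two bonds come at that point?

A word on conventions comes first: what follows is electronic energy at B3LYP-D3(BJ)/def2-SVP in the gas phase wherever nothing else is named, with each barrier counted from the minimum at the reactant end of the path, and the bond orders are of Wiberg's kind, in the IAO basis. On the question of an intermediate, the path runs in one stage. As for the location of the saddle point, the transition state comes at 35% of the stretch of the path in which the bonds change.

The thing to look at there is the vinyl carbon, which is held between its old partner and its new one. In the computed path, at 35% of the stretch of the path in which the bonds change the electronic energy at B3LYP-D3(BJ)/def2-SVP in the gas phase is 29.5 kcal/mol above the minimum at the reactant end of the path, with C7-O4 at 1.61 Å (bond order 0.59), N3-C7 at 1.56 Å (0.68). Of the two changing bonds, at the transition state, N3-C7 is less advanced than C7-O4. On the position of this structure between the two ends, judged by how far the bond changes have come, the transition state is central.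

The height of the saddle point is the barrier of the migration. The calculation gives a barrier in electronic energy above the minimum at the reactant end of the path at B3LYP-D3(BJ)/def2-SVP in the gas phase that comes to 29.5 kcal/mol. A single-point energy on the same geometries yields a barrier in electronic energy above the minimum at the reactant end of the path at ωB97M-V/def2-TZVP//B3LYP-D3(BJ)/def2-SVP in the gas phase that comes to 30.8 kcal/mol.

What remains is the product end of the path, where the questions are what distance separates C7 from the nitrogen and where the energy stands relative to the starting amine oxide. Near the end of the migration, at 98% of the stretch of the path in which the bonds change the electronic energy at B3LYP-D3(BJ)/def2-SVP in the gas phase is 10.2 kcal/mol below the minimum at the reactant end of the path, with C7-O4 at 1.38 Å (bond order 0.99), N3-C7 at 2.09 Å (0.04).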